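Both members of this pair carry the same reacting frame, and it can be read off the drawn reactants `C[C:9](=O)[NH:1]/[C:6](C)=[CH:4]\O` and `C[C:9](=O)[NH:1]/[C:6](O)=[CH:4]\O`. An acetyl group is bound through its carbonyl carbon C9 to the nitrogen N1, which also bears one hydrogen. N1 is joined to C6, and C6 is doubly bonded to C4, a carbon that carries a hydroxy group and one hydrogen. The labelled reaction of the methyl member is `C[C:9](=O)[NH:1]/[C:6](C)=[CH:4]\O>>[H]/[N:1]=[C:6](\C)[C@@H:4](O)[C:9](C)=O`. In it the acetyl group moves from nitrogen to carbon: N1-C9 breaks and C9-C4 forms. As drawn, N1-C6 rises to a double bond and C6-C4 drops to a single bond. The reacting atoms N1, C6, C4 and C9 form a ring of four atoms at the transition state. The one change lies on C6, which bears a methyl group in one member and a hydroxy group in the other. C6 itself gains or gives up no bond to a new partner. It stands between N1 and C4, next to both atoms at which the acetyl group is exchanged, and it takes part in both bonds that change their order.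

The forecaster reasoned that a hydroxy group on C6 would push electron density through the double bond onto C4. It thought that C4 would then attack C9 as the better nucleophile, while a methyl group was expected to give only weak donation. The forecaster argued that the oxygen lone pair should also stabilise the growing double bond between C6 and N1. It reasoned that oxygen and nitrogen on one carbon could compete for donation in the reactant, which might take back part of the advantage. The forecaster expected the hydroxy member to have the lower barrier by a clear but limited margin.

For the energies, barriers are counted from the minimum at the reactant end of the path; unless something else is named they are given in electronic energy, in the gas phase, at ωB97M-V/def2-TZVP//B3LYP-D3(BJ)/def2-SVP. On the order of the two members: the blind forecast that the hydroxy member would have the lower barrier holds: the barrier in electronic energy above the minimum at the reactant end of the path at ωB97M-V/def2-TZVP//B3LYP-D3(BJ)/def2-SVP in the gas phase for the methyl member, 56.0 kcal/mol, is higher than that for the hydroxy member, 43.4 kcal/mol. The barrier in electronic energy above the minimum at the reactant end of the path at ωB97M-V/def2-TZVP//B3LYP-D3(BJ)/def2-SVP in the gas phase of the hydroxy member lies 12.6 kcal/mol below that of the methyl member. As to the size of that gap, the blind forecast of 3.0 kcal/mol for the gap by which the hydroxy member would lie below the other, both barriers taken in electronic energy above the minimum at the reactant end of the path at ωB97M-V/def2-TZVP//B3LYP-D3(BJ)/def2-SVP in the gas phase, came out 9.6 kcal/mol too small.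

The two transition states are then examined bond by bond; bond orders are Wiberg bond orders in the IAO basis, at B3LYP-D3(BJ)/def2-SVP. The bond to ask about at the start is C9-C4, whose carbon end adjoins the varied position. At the transition state of the methyl member, C9-C4 is further along than N1-C9. At the transition state of the hydroxy member, C9-C4 is further along than N1-C9. In the calculation, the transition state is early in both members, and the two members are about the same in the mean share of their change in bond order that the two forming and breaking bonds have made, the share of its change in bond order that C9-C4 has made, the share of its change in bond order that N1-C9 has made and the synchronicity, all at the transition state. There remains the question of where each step ends: the reaction energy in electronic energy between the minima at the two ends of the path at ωB97M-V/def2-TZVP//B3LYP-D3(BJ)/def2-SVP in the gas phase for the methyl member, 6.4 kcal/mol, is higher than that for the hydroxy member, -8.9 kcal/mol.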